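At the reactant end of the path stands the complex of two partners. One is `[BH3-:6][NH3+:9]`, in which boron B6 and nitrogen N9 are joined and carry the formal charges, minus on boron and plus on nitrogen. Three hydrogens sit on each of these two atoms, among them H6 on B6 and H9 on N9. The other partner is `FC(F)(F)/[N:8]=[CH:5]/c1ccccc1`, with a double bond between C5 and N8, a phenyl ring and one hydrogen on C5, and a trifluoromethyl group on N8.

Which bonds have to change? The drawn products are `[BH2:6][NH2:9]` and `FC(F)(F)[NH:8][CH2:5]c1ccccc1`. H9 leaves N9 and ends on N8, and H6 leaves B6 and ends on C5. So two bonds form, H9-N8 and H6-C5, and two break, H9-N9 and B6-H6. C5-N8 drops to a single bond. B6 and N9 stay joined.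

Two conventions serve for the rest of the way. Unless something else is named, an energy here is an electronic energy at B3LYP-D3(BJ)/def2-SVP in the gas phase, and a barrier is counted from the complex of the two partners. By bond order is meant the Wiberg bond order in the IAO basis, by charge the IAO charge.

How do the two travelling hydrogens stand between their old and new partners on the way along the path? At 23% of the stretch of the path in which the bonds change the electronic energy at B3LYP-D3(BJ)/def2-SVP in the gas phase is 9.0 kcal/mol above the complex of the two partners, with H9-N8 at 1.73 Å (bond order 0.13), H6-C5 at 1.82 Å (0.13), H9-N9 at 1.05 Å (0.77), B6-H6 at 1.24 Å (0.82).

Where, then, does the transition state lie? The transition state lies at 47% of the stretch of the path in which the bonds change, and judged by how far the bond changes have come, the transition state is early.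

What is there to see in the molecule at that saddle point? The four bonds to H9 and H6 are the place to look. At 47% of the stretch of the path in which the bonds change the electronic energy at B3LYP-D3(BJ)/def2-SVP in the gas phase is 12.5 kcal/mol above the complex of the two partners, with H9-N8 at 1.53 Å (bond order 0.26), H6-C5 at 1.40 Å (0.42), H9-N9 at 1.13 Å (0.64), B6-H6 at 1.37 Å (0.51).

Which of the two hydrogens has come further at that point? On the forming side, H6-C5 is further along than H9-N8 at the transition state. On the breaking side, at the transition state, B6-H6 is further along than H9-N9. Across the two bonds of H6, B6-H6 and H6-C5 are about equally far along at the transition state.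

How high is the climb to this saddle point? Counted as a barrier, it comes out as a barrier in electronic energy above the complex of the two partners at B3LYP-D3(BJ)/def2-SVP in the gas phase that comes to 12.5 kcal/mol. Right beside it stands a barrier in electronic energy above the complex of the two partners at ωB97M-V/def2-TZVP//B3LYP-D3(BJ)/def2-SVP in the gas phase that comes to 16.1 kcal/mol.

Does the path stop anywhere between its two ends? In the calculation, the path runs in one stage.

And do the bonds change together, or one after the other? For the two bonds of H9, along the path H9-N9 and H9-N8 change together. The midpoints along the path say the same for that hydrogen and give the place for the other: H9-N8 is half changed at 56% of the stretch of the path in which the bonds change, and H9-N9 is half changed at 56% of that stretch. For H6, B6-H6 is half changed at 48% of that stretch, and H6-C5 is half changed at 49% of that stretch.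

One place remains to look at, the product end of the stretch, where the two hydrogens stand beside N8 and C5. At 98% of the stretch of the path in which the bonds change the electronic energy at B3LYP-D3(BJ)/def2-SVP in the gas phase is 15.5 kcal/mol below the complex of the two partners, with H9-N8 at 1.02 Å (bond order 0.85), H6-C5 at 1.11 Å (0.87), H9-N9 at 2.01 Å (0.05), B6-H6 at 1.92 Å (0.06).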